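`[Cu:2]<-1([B:5]2OCCO2)(<-[CH2:3]=[CH:4]1CNC(=O)C(C)(N([C@@H](C)c1ccccc1)C(c1cccnc1)=O)C)<-[P:1](C(C)C)(C(C)C)C(C)C`

I start with what stays put. P1 stays on Cu2. The ring on B5 stays whole. The long amide arm stays on C4, with its pyridine ring and its phenylethyl group out at the end, and none of that takes part. Now I look at the step itself.

`[Cu:2]<-1([B:5]2OCCO2)(<-[CH2:3]=[CH:4]1CNC(=O)C(C)(N([C@@H](C)c1ccccc1)C(c1cccnc1)=O)C)<-[P:1](C(C)C)(C(C)C)C(C)C>>[Cu:2](<-[P:1](C(C)C)(C(C)C)C(C)C)[C@H:4]([CH2:3][B:5]1OCCO1)CNC(=O)C(N(C(c1cnccc1)=O)[C@@H](C)c1ccccc1)(C)C`

What sits on the metal? The ligands of Cu2 at the start include triisopropylphosphine and a boryl group. C3 and C4 hold on to Cu2 side-on. In kind, the step is an insertion of an alkene into a copper-boron bond that leaves copper on the inner carbon. In the drawing C3-B5 forms while Cu2-B5 and Cu2-C3 break. A neural network potential named OrbMol v2 gave both energies and geometries; OrbMol v2 aims to copy ωB97M-V/def2-TZVPD, and a small network taught at this level on similar steps corrected energies and geometries alike. The complex was computed as a singlet throughout. The drawing set the direction of addition, the calculation did not find it, and the direction with Cu2 on C3 is not covered here. No other reactive group of the molecule was tried.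

The forecaster was given the drawing, the kind of step, the method and a note on the starting form, and no number. The forecaster reasoned that the alkene already sat on Cu2, which left only the migration to pay for. It judged that the empty orbital on B5 would take density from the alkene as C3 approached, while the electron-rich Cu2-B5 bond pushed C4 towards a true metal-carbon bond. It expected the ring oxygens to offer little hindrance and to leave B5 fairly electrophilic, which argued for a low barrier. It reasoned that a terminal, unactivated alkene gave no aryl help to the growing copper-carbon bond, and it settled on a moderate barrier. It judged that boron would go to the unhindered C3 and copper to the substituted C4, and that strong carbon-boron and copper-carbon bonds would make the step strongly downhill. It expected an early to middling saddle point, with Cu2-B5 stretched only a little.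

Now I turn to the calculation. Values are gas-phase electronic energy, counted from the first minimum. How tall is the climb? I read a barrier of 12.9 kcal/mol. The barrier comes from one starting conformer. For the barrier the forecast stood at 11.0 kcal/mol, 1.9 kcal/mol too low. Where does the step end up? The end lies 21.5 kcal/mol below the start. I also note 34.4 kcal/mol for the reverse step. The guess for end minus start, -24.0 kcal/mol, lay 2.5 kcal/mol too low.

Then I check the geometry. How far has copper let go of boron? In the starting form Cu2-B5 is 2.04 Å, at the top of the barrier 2.05 Å. The forecast of 2.14 Å for Cu2-B5 at the transition state proved 0.09 Å too long. Does copper keep its grip on the terminal carbon? Cu2-C3 reads 1.96 Å at the top of the barrier, against 2.04 Å in the starting form and 2.90 Å in the final form. What happens to the old alkene link? C4-C3 passes from 1.38 Å in the starting form to 1.47 Å at the top of the barrier and to 1.54 Å in the final form. And the substituted carbon? Cu2-C4 passes from 2.10 Å through 2.01 Å at the top of the barrier to 1.96 Å. Does the phosphine hold on? Cu2-P1 moves from 2.25 Å in the starting form to 2.16 Å at the top of the barrier and to 2.22 Å in the final form. Where does the new bond settle? C3-B5 is 1.56 Å in the final form. No length is given for C3-B5 in the transition state, where the method is less sure. The remaining steps of the cycle were not computed.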